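Which groups sit on the reacting atoms of `C/[N:8]=[C:7](\C)[O:5][C:6](=O)c1cccc([N+](=O)[O-])c1>>C[N:8]([C:7](C)=[O:5])[C:6](=O)c1cccc([N+](=O)[O-])c1`? C7 carries a methyl group and stands between O5 and N8, joined to O5 by a single bond and to N8 by a double bond. N8 carries a methyl group of its own. O5 links C7 to C6, and C6 is a carbonyl carbon that also bears a benzene ring, with a nitro group meta to C6 on that ring.

The step drawn here, read from left to right, is a Mumm rearrangement.

What does the reactant look like as a whole? `C/[N:8]=[C:7](\C)[O:5][C:6](=O)c1cccc([N+](=O)[O-])c1` is one neutral molecule. The four atoms N8, C7, O5 and C6 form an open chain, and the only ring in the molecule is the benzene ring. The plus and minus charges drawn in the nitro group cancel each other. The product has the same atoms, so the step turns one molecule into an isomer, with no partner coming in or leaving.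

Which bonds change? O5-C6 breaks and N8-C6 forms, so C6 passes from O5 to N8 with its carbonyl oxygen and its ring. At C7, C7-O5 rises to a double bond and C7-N8 drops to a single bond.

What stays untouched? Both methyl groups, the benzene ring and the nitro group keep the bonds they have in the reactant.

What is new in the product? In `C[C:7](=[O:5])[N:8](C)[C:6](=O)c1cccc([N+](=O)[O-])c1`, N8 bears three carbons and no double bond, and O5 is now a carbonyl oxygen on C7. N8 therefore sits between two carbonyl carbons, C7 and C6, as the nitrogen of an imide.

On geometries from B3LYP-D3(BJ)/def2-SVP throughout: electronic energies in the gas phase, with barriers from the reactant at its lowest located minimum.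

Between M06-2X/def2-TZVP and ωB97M-V/def2-TZVP this step's barrier moves by -2.6 kcal/mol: from 23.0 kcal/mol to 20.4 kcal/mol.

In its class, 52 steps computed alike, the same change comes to -2.5 kcal/mol in the median and to between -2.9 kcal/mol and -2.1 kcal/mol in eight of ten: this step lies inside that span.

For a next step of this class computed alike: add the class's median to the barrier at M06-2X/def2-TZVP and allow for 0.4 kcal/mol: in eight of ten or more of these steps the sum lay that near the barrier at ωB97M-V/def2-TZVP.

For this step too the sum came within the allowance: 20.5 kcal/mol, 0.1 kcal/mol from its barrier at ωB97M-V/def2-TZVP; taken as it is, the barrier at M06-2X/def2-TZVP misses that at ωB97M-V/def2-TZVP by 2.6 kcal/mol; this step is one of the 52 steps counted.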